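`Cl[C:4]#[N+:6][O-:5].C[C:9](C)=[N:8]C(F)(F)F>>C[C:9]1(C)[O:5][N:6]=[C:4](Cl)[N:8]1C(F)(F)F`

`[CH:4]#[N+:6][O-:5].C[C:9](C)=[N:8]C(F)(F)F>>C[C:9]1(C)[O:5][N:6]=[CH:4][N:8]1C(F)(F)F`

The two reactions shown share their class: either one, taken from left to right as drawn, is a 1,3-dipolar cycloaddition of a nitrile oxide to an imine.

Single change: the chloro member has a chlorine on C4, and the hydrogen member has a hydrogen there. Left-hand side, for each member: two separate molecules. One is the nitrile oxide, with C4 triple-bonded to N6, N6 singly bonded to O5, a formal plus on N6 and a formal minus on O5. The other is the imine, with C9 double-bonded to N8, two methyl groups on C9 and a trifluoromethyl group on N8. Right-hand side: one molecule, a five-membered ring that runs C9, O5, N6, C4, N8 and back to C9. New on that side, closing the ring: C4-N8 forms, and O5-C9 forms. No bond is drawn as broken. C4-N6 is triple on the left and double on the right, and N8-C9 drops to a single bond. The formal charges on N6 and O5 are gone. The changed group sits directly on C4, an atom whose bonds change, on both sides. On the left it is attached to the carbon end of the C4-N6 triple bond; on the right it is on the ring carbon between N6 and N8.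

The four numbers rest on the structures optimised at B3LYP-D3(BJ)/def2-SVP, on which the harmonic frequencies are computed at the same level; a reaction energy is, for both members, the difference between the separate, relaxed molecules of the two sides, left-hand side subtracted from right-hand side; a difference of 1.0 kcal/mol or less is too close to call; above that, the lower reaction energy is the more negative or less positive one; only the kind of energy changes; level and medium stay B3LYP-D3(BJ)/def2-SVP and the gas phase; in the free energies the temperature is 298.15 K and each molecule is an ideal gas at 1 atm; where two molecules become one, the free motion of two is traded for vibration in one, and the entropy so lost puts the reaction energy in free energy above the electronic one.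

In electronic energy, -46.4 kcal/mol is computed as the reaction energy of the chloro member, -40.2 kcal/mol as that of the hydrogen member, so that the chloro member lies 6.2 kcal/mol lower.

The chloro member has a reaction energy of -27.3 kcal/mol in free energy, the hydrogen member one of -23.1 kcal/mol, so that the chloro member lies 4.2 kcal/mol lower.

The hydrogen member's reaction energy less the chloro member's equals the energy of an exchange on paper, in which the hydrogen member's reaction runs forwards and the chloro member's backwards.

The step from electronic energy to free energy changes the reaction energy of the chloro member by +19.1 kcal/mol and that of the hydrogen member by +17.1 kcal/mol; with its sign, the difference is +6.2 kcal/mol before and +4.2 kcal/mol after the change, 2.0 kcal/mol apart.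

For 81 counted pairs from 67 reactions of the class, the median sizes are 17.3 kcal/mol for the shift of a reaction energy and 0.8 kcal/mol for the change of a difference; in eight pairs out of ten the change stays at 1.7 kcal/mol or less; of 67 pairs with a lower member in electronic energy, that member is still the lower in free energy in 58, the other one in none, and the call is too close in 9; the pairs counted for the class include this pair.

In the case of one more pair from this class, take the difference in free energy to be its value in electronic energy: within 1.7 kcal/mol of that value eight times out of ten; the ranking is kept in 58 of 67 ranked pairs; a difference changes by 0.8 kcal/mol in the median, a reaction energy on its own shifts by 17.3 kcal/mol: at least twice as much; agreement between the two settings is counted; the accuracy of the harmonic treatment is a separate matter.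

For this pair the rule is off by 2.0 kcal/mol, a miss outside the 1.7 kcal/mol that covers eight pairs in ten; the chloro member stays the lower member, in electronic energy and in free energy.

How often such an estimate holds was counted on some computed cases of the class; for further cases it may hold less often.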